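Look at the groups around the reacting atoms in `NCCC[CH:7]N1C([C@@H](C)S[C@@H]1c1cc(Oc2ccc(cc2)C(C)(C)C)ccc1)=O.[CH:3](=[CH2:5])C(=O)OC>>[CH2:5]([CH:3]C(=O)OC)[C@H:7](CCCN)N1C([C@H](S[C@@H]1c1cccc(Oc2ccc(C(C)(C)C)cc2)c1)C)=O`. In the substrate, C7 bears one hydrogen, an unpaired electron and a three-carbon chain ending in an amine, and it is bonded to the ring nitrogen. That nitrogen sits in a five-membered ring, between a ring carbonyl and a ring carbon bearing an aryl group. In the methyl acrylate, C5 is the methylene end of the alkene, and C3 carries the ester group.

Which bonds change? C7-C5 forms. C5-C3 becomes a single bond, and the unpaired electron appears on C3 in the product. What happens here is an attack of a carbon radical on an alkene with an acceptor group.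

What would you predict from the structures alone? One would expect an electron-rich radical and an electron-poor alkene to be a polar match, and that should lower the barrier. The forecaster reasoned that the groups around C7 and the partial loss of conjugation with nitrogen would raise it. The forecaster argued that the large substrate would hold the acrylate close, and that this attraction should be partly lost at the saddle point. The forecaster concluded that a clearly exothermic step should have an early transition state and a long forming bond.

So how long is the forming bond? The computed structure shows C7-C5 at 2.25 Å at the saddle. The forecast of 2.30 Å for C7-C5 lay 0.05 Å too long. Now set the alkene bond side by side across the three pictures: C5-C3 at 1.33 Å at the path's reactant end, C5-C3 at 1.36 Å at the saddle and C5-C3 at 1.48 Å at the path's end.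

How high is the climb? Energies are gas-phase electronic energy, counted from the two partners' complex. The origin of energies and coordinates is a neural network potential, OrbMol v2. The climb comes out as a barrier of 3.7 kcal/mol. The blind forecast of 8.0 kcal/mol for the barrier proved 4.3 kcal/mol too high. And the balance of the whole step? The calculation puts it at a reaction energy of -19.4 kcal/mol between the path's two minima. The barrier is counted from a single arrangement and conformer of the partners, and a lower one may exist. The potential was trained to match ωB97M-V/def2-TZVPD.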